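Exam question: in the step `c1(-n2cc(/[CH:8]=[CH:1]/C(=O)NCc3cnccc3)c(n2)-c2cccnc2)ccccc1.[CH:5]1=[CH:3][CH:4]=[CH:6]C1>>c1([C@@H:8]2[C@H:6]3[CH:4]=[CH:3][C@@H:5]([C@H:1]2C(=O)NCc2cnccc2)C3)cn(nc1-c1cccnc1)-c1ccccc1`, which bonds change, what does the transition state look like, and how high does the barrier lie?

Answer. C1 carries the amide carbonyl, whose nitrogen bears a methylene group and, on that, a pyridine ring. C8 carries a five-membered ring with two adjacent nitrogens. That ring bears a phenyl group on one nitrogen and a second pyridine ring on the ring carbon next to the one bonded to C8. Each of C1 and C8 also bears one hydrogen. In the other partner, C5 and C6 are the outer carbons of the diene unit and are joined through the ring methylene, while C3 and C4 are the inner pair.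

Comparing the two sides of the drawn reaction, C8-C6 and C1-C5 form. C1-C8 becomes single, C6-C4 and C3-C5 each drop to a single bond, and C4-C3 becomes double. The drawing shows a Diels-Alder reaction. The neural network potential OrbMol v2 produced the geometries and energies. The potential imitates ωB97M-V/def2-TZVPD. Geometries and energies both carry a correction from a small network trained on related steps at the potential's target DFT level.

For the bonds, Wiberg bond orders and charges are from GFN2-xTB. With such different groups on C1 and C8, how do the two new bonds compare at the transition state? C1-C5 in the transition structure, 2.27 Å, is longer than C8-C6, 2.13 Å. The same structure shows a C8-C6 bond order of 0.35 at the saddle and a C1-C5 bond order of 0.29. The bonds drawn double in the reactants show a C1-C8 bond order of 1.43, a C6-C4 bond order of 1.45 and a C3-C5 bond order of 1.48. C4-C3, drawn single in the reactant, shows a C4-C3 bond order of 1.40. For comparison, the product has C8-C6 of length 1.57 Å at the product end and C1-C5 at 1.56 Å at the product end.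

Which way does charge move between the partners? The cyclopentadiene has given up electron density at the saddle point, and the substrate has taken up electron density at the saddle point.

What is the barrier, and where does the step come out? As for the energies, the zero is the complex of both partners, in gas-phase electronic energy. The computation yields a barrier that comes to 20.5 kcal/mol. For the whole step there is a -20.2 kcal/mol reaction energy, from the first minimum to the last. The barrier is counted from a single conformer and arrangement of the partners, and a lower one is not ruled out. The carbonyl group on the alkene lies under the diene (endo), and the other approach is not told here.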